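`Br[C:2]([CH:3]=[CH2:8])=[CH2:1].FC(F)(F)[CH:5]=[O:9]>>FC(F)(F)[C@@H:5]1[CH2:8][CH:3]=[C:2](Br)[CH2:1][O:9]1`

`Br[C:2]([CH:3]=[CH2:8])=[CH2:1].C[CH:5]=[O:9]>>C[C@H:5]1[CH2:8][CH:3]=[C:2](Br)[CH2:1][O:9]1`

Read from left to right, both reactions drawn here are of one class: each is a hetero-Diels-Alder reaction of a diene with a heterodienophile.

One change separates the two drawings: the group on C5 is a trifluoromethyl group in the trifluoromethyl member and a methyl group in the methyl member. The rest of the atoms and bonds are shared, so one account covers both. The diene is the same molecule in each: a four-carbon chain C1, C2, C3, C8, with double bonds C1-C2 and C3-C8, a bromine on C2, and methylene ends at C1 and C8. Its partner is an aldehyde: C5 carries one hydrogen, the varied group and a double bond to O9. Two bonds form, C8-C5 and C1-O9, and no bond breaks outright. C5-O9 drops to a single bond, as do C2-C1 and C8-C3, while C3-C2 rises to a double bond. The varied group sits directly on C5, an atom of the reacting set and one end of the new bond C8-C5. Each product is a six-membered ring with one oxygen, read round as O9, C1, C2, C3, C8, C5. Bromine is on C2, and C5 is a stereocentre carrying the varied group and one hydrogen, bonded to ring atom O9.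

Electronic energy and the level B3LYP-D3(BJ)/def2-SVP apply to every barrier here; gaps of 1.0 kcal/mol or less are left uncalled; a barrier means, for both members, the height above the separated molecules; one set of geometries, from the gas phase, serves both media. The members are compared by their exo transition states, and the endo ones are left out.

In the gas phase, the trifluoromethyl member has a barrier of 13.5 kcal/mol and the methyl member one of 23.5 kcal/mol, a gap of 10.0 kcal/mol with the trifluoromethyl member as the lower.

In a conductor-like polarizable continuum model of acetonitrile the barrier is 13.9 kcal/mol for the trifluoromethyl member and 24.6 kcal/mol for the methyl member: the two lie 10.7 kcal/mol apart, and the trifluoromethyl member has the lower barrier.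

Going from the gas phase to the conductor-like model of acetonitrile, the barrier of the trifluoromethyl member moves by +0.4 kcal/mol, that of the methyl member by +1.1 kcal/mol; the gap, the methyl member's barrier less the trifluoromethyl member's, goes from +10.0 kcal/mol to +10.7 kcal/mol: a move of 0.7 kcal/mol.

Among 501 counted pairs that 513 reactions of the class form, 0.9 kcal/mol is the median size of a barrier's move and 0.6 kcal/mol that of a gap's; eight of ten gaps move by 1.3 kcal/mol or less; 350 of the pairs have a gap that is called in the gas phase: in the conductor-like model of acetonitrile the order is kept in 322 of these, turned round in none and too close to call in 28; the count takes in this pair too.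

If a further pair of this class is in question, what the gap is in the gas phase serves as the estimate in the conductor-like model of acetonitrile, and eight of ten stay within 1.3 kcal/mol of that; a barrier by itself moves by 0.9 kcal/mol in the median, more than a gap (0.6 kcal/mol) but less than twice as far; these numbers are on the change of medium alone, not on how true the continuum model is.

The gap of this pair moves by 0.7 kcal/mol, which lies within the 1.3 kcal/mol that covers eight cases of ten; and the order stands: the lower barrier is the trifluoromethyl member's in the gas phase and in the conductor-like model of acetonitrile.

How often such an estimate holds was counted on some computed cases of the class; for further cases it may hold less often.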